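I take the step as drawn: `F[C:8](CCCC/[CH:6]=[CH:7]/[CH:2]=[CH2:9])=[CH2:3]>>F[C@:8]12CCCC[C@H:6]1[CH:7]=[CH:2][CH2:9][CH2:3]2`. As drawn, from left to right, this step is an intramolecular Diels-Alder reaction. The forecaster pictured a diene from C6 to C9 and an alkene at C8 and C3, tied to each other by a chain. I check that picture against the labels. C6 and C7 share a double bond. C2 and C9 share another, and a single bond joins C7 to C2. C8 and C3 share a double bond, C8 carries the fluorine, and C3 is a methylene end. Four methylene carbons link C8 to C6. Two bonds form: C9-C3 and C6-C8. C2-C7 rises to a double bond. C9-C2, C7-C6 and C3-C8 each drop to a single bond. In the product both rings are six-membered.

Now the forecaster's reasoning, one guess at a time. The forecaster expected C9-C3 to be the shorter of the two new contacts, since it joins two unsubstituted end carbons that should approach freely. The forecaster expected C6-C8 to stay longer, since both of its carbons carry the chain. It reasoned that the fluorine on C8 should slow that contact as well. For the barrier, the forecaster assumed that the fluorine would give the alkene little activation. It expected the chain to cost energy on reaching the cis-fused geometry. It also expected the extra substituent on C8 to resist bonding, and both effects should push the barrier upward. On the look of the saddle point, the forecaster judged that both contacts would still be stretched yet clearly closed up, so the transition state should be central.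

Now the calculation. It locates the saddle point with a single imaginary frequency of 528i cm-1, and the path has a single stage. C9-C3 makes up 55% of the stretching of the two forming bonds in the imaginary mode, and C6-C8 makes up 45% of the stretching of the two forming bonds in the imaginary mode.

I take the end carbons next. The optimised structure has a C9-C3 distance of 2.22 Å at the transition state. The forecast of 2.15 Å for C9-C3 proved 0.07 Å too short, which counts as a hit.

I move to the carbons that carry the chain. At the saddle point I read a C6-C8 distance of 2.33 Å. The forecast of 2.35 Å for C6-C8 proved 0.02 Å too long, which counts as a hit. For reference, the computed path ends with a C9-C3 distance of 1.54 Å at the product end of the path and a C6-C8 distance of 1.55 Å.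

Distances are one measure, and I want a second. By bond order is meant the Wiberg bond order in the IAO basis, by charge the IAO charge, at B3LYP-D3(BJ)/def2-SVP. The new bonds show a bond order of 0.38 for C9-C3 at the transition state and a bond order of 0.29 for C6-C8. Along the diene I find a bond order of 1.36 for C2-C7, a bond order of 1.52 for C9-C2 and a bond order of 1.53 for C7-C6. The alkene bond stands at a bond order of 1.51 for C3-C8.

How far has each new bond come? C9-C3 has covered 37% of the way to its product bond order, and C6-C8 has covered 30% of the way to its product bond order. On average the two forming bonds stand at 34% of their change in bond order. The blind forecast that the transition state would be central does not hold: this is an early transition state.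

That leaves the energy. Unless something else is named, barriers are counted from the reactant at its lowest located minimum and given in electronic energy, in the gas phase, at ωB97M-V/def2-TZVP//B3LYP-D3(BJ)/def2-SVP. Over the whole step the calculation returns a reaction energy that comes to -45.1 kcal/mol between the reactant and the product, each at its lowest located minimum, in electronic energy at ωB97M-V/def2-TZVP//B3LYP-D3(BJ)/def2-SVP in the gas phase. For the climb to the saddle point it yields a barrier that comes to 29.1 kcal/mol above the reactant at its lowest located minimum, in electronic energy at ωB97M-V/def2-TZVP//B3LYP-D3(BJ)/def2-SVP in the gas phase. The blind forecast of 29.0 kcal/mol for the barrier in electronic energy above the reactant at its lowest located minimum at ωB97M-V/def2-TZVP//B3LYP-D3(BJ)/def2-SVP in the gas phase proved 0.1 kcal/mol too low, which counts as a hit.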